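Look at the two reactants as drawn, `[CH2-:1]/[N+:3](=[N:4]\C)C(C)=O` and `[H][H]`. In the first of them C1 is a methylene end carrying a formal negative charge. It is bonded to N3, which carries the formal positive charge and an acetyl group. N3 is double-bonded to N4, and N4 holds a methyl group. The second reactant is just the pair of hydrogen atoms Ha and Hb.

What has to happen to reach `C[NH:4][N:3]([CH3:1])C(C)=O`? C1-Ha forms, N4-Hb forms, and Hb-Ha breaks. Count the reacting atoms at the saddle point: C1, N3, N4, Hb and Ha make a ring of five atoms there. The whole labelled step is `CC(=O)/[N+:3](=[N:4]/C)[CH2-:1].[H][H]>>CC(=O)[N:3]([NH:4]C)[CH3:1]`.

The saddle point and the minima on both sides were optimised at B3LYP-D3(BJ)/def2-SVP, and every other level is a single point on those geometries. Now you can ask the questions that matter for anyone quoting a barrier. How high is the climb? How much does the number move when the level changes?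

You need a convention for the energies: barriers are counted from the separated molecules; unless something else is named they are given in electronic energy, in the gas phase, at B3LYP-D3(BJ)/def2-SVP.

Take the shifts to begin with. What does the dispersion term do here? The calculation gives a plain answer: at B3LYP-D3(BJ)/def2-SVP, in electronic energy, the D3(BJ) dispersion term lowers the barrier, counted from the separated molecules, by 3.3 kcal/mol. And what comes of changing both the functional and the basis set? Here the calculation finds that, set against B3LYP-D3(BJ)/def2-SVP, M06-2X/def2-TZVP//B3LYP-D3(BJ)/def2-SVP raises the barrier, counted from the separated molecules, by 5.0 kcal/mol, both in electronic energy in the gas phase.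

Now you are ready for the barriers themselves, level by level, and the calculation finds that, on the geometries optimised at B3LYP-D3(BJ)/def2-SVP, the saddle point's and those of the minima on both sides, the barrier in electronic energy above the separated molecules in the gas phase comes to 16.4 kcal/mol at B3LYP-D3(BJ)/def2-SVP, 19.6 kcal/mol at B3LYP/def2-SVP and 21.4 kcal/mol at M06-2X/def2-TZVP.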